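The forecaster thought at once of a carbene. You have the reactant `[H]/[O+]=[C-:4]/[N:3](C)[C:1](=C)O` in front of you, drawn with a positive oxygen doubly bonded to a negative C4. The forecaster reasoned that this drawing stands for a singlet carbene carbon supported by lone pairs from the hydroxyl oxygen and from N3.

What has to happen? Look at the product `C=[C:1](O)/[C:4](O)=[N:3]/C`. C1, the vinyl carbon that bears a hydroxyl group, sits on N3 in the reactant and on C4 in the product. The C4-C1 bond forms. The C1-N3 bond breaks. The three reacting atoms make up a ring of three atoms at the transition state.

How high should the climb be? The forecaster argued that the empty orbital on C4 would already be filled in part by its two neighbours, so it expected a reluctant carbene and a costly shift. It thought the vinyl group might ease things, since its double bond could reach toward C4 while C1 still held on to N3. The forecaster held that the hydroxyl group on C1 should help the migration as well. Out of this push and pull it guessed its barrier.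

And the geometry? The forecaster pictured C1 bound to both partners at once, and it reasoned that the three-membered arrangement would force the two distances to be alike. Both bonds were expected to be stretched well beyond ordinary single bonds. The forecaster judged the transition state would be central.

Now turn to the calculation, starting with the geometry. It places C1-N3 measuring 1.44 Å at the reactant end of the path, and it finds C4-C1 measuring 1.50 Å at the product end of the path. Between these two ends, the saddle point shows C4-C1 at 1.60 Å and C1-N3 at 1.66 Å at the transition state.

How far has each bond come? A word on definitions is needed: the charges are IAO charges and the bond orders are of Wiberg's kind, in the IAO basis, at B3LYP-D3(BJ)/def2-SVP. The calculation gives C4-C1 with a bond order of 0.72 at the transition state and C1-N3 with a bond order of 0.57. On progress, C4-C1 has covered 71% of the way to its product bond order, and C1-N3 has covered 43% of the way to its product bond order. As for the sequence, along the path C1-N3 lags behind C4-C1. Averaged over the pair, the two forming and breaking bonds have made 57% of their change in bond order on average at the transition state. The calculation also finds that the path runs in one stage.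

Then the energies, and you need the convention: barriers are counted from the minimum at the reactant end of the path; unless something else is named they are given in electronic energy, in the gas phase, at ωB97M-V/def2-TZVP//B3LYP-D3(BJ)/def2-SVP. The calculation gives a 48.9 kcal/mol barrier in electronic energy above the minimum at the reactant end of the path at ωB97M-V/def2-TZVP//B3LYP-D3(BJ)/def2-SVP in the gas phase. For the whole step it gives a reaction energy of -25.1 kcal/mol in electronic energy between the minima at the two ends of the path at ωB97M-V/def2-TZVP//B3LYP-D3(BJ)/def2-SVP in the gas phase.

Now go through the guesses one at a time with me. On the height of the climb: the blind forecast of 30.0 kcal/mol for the barrier in electronic energy above the minimum at the reactant end of the path at ωB97M-V/def2-TZVP//B3LYP-D3(BJ)/def2-SVP in the gas phase came out 18.9 kcal/mol too low. On the new bond: the blind forecast of 2.05 Å for C4-C1 at the transition state came out 0.45 Å too long. On the old bond: the forecast of 1.95 Å for C1-N3 came out 0.29 Å too long. On the place of the saddle point: the blind forecast that the transition state would be central holds: the transition state is central.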